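The bonds to be made and broken are read from the reaction as drawn, `CC(=O)c1ccc(/[CH:8]=[CH:4]/[CH2:6][S@:2](C)=[O:3])cc1>>CC(=O)c1ccc([C@@H:8]([CH:4]=[CH2:6])[O:3][S:2]C)cc1`: C8-O3 forms and C6-S2 breaks. As drawn, from left to right, this step is a [2,3]-sigmatropic rearrangement of an allylic sulfoxide or selenoxide (the Mislow-Evans type). The reactant is an allylic methyl sulfoxide: S2 carries a methyl group and O3, and its third bond runs to the methylene carbon C6. C6 is joined to C4, and C4 is joined by a trans double bond to C8. C8 bears one hydrogen and a benzene ring, and that ring has an acetyl group para to C8. S2 is a stereocentre in the reactant, drawn with one defined configuration. The product is a sulfenate ester, in which O3 bridges S2 and C8 and S2 has two neighbours, O3 and the methyl carbon. S2-O3 drops to a single bond. C8-C4 drops to a single bond, and C4-C6 rises to a double bond. C6 is then the terminal methylene of a vinyl group on C8. In the product C8 has four different substituents: hydrogen, O3, C4 and the aryl ring. C8 is the stereocentre of the product, drawn with one defined configuration, and S2 is a stereocentre no longer. At the saddle point the reacting atoms C8, C4, C6, S2 and O3 form a ring of five atoms. Barriers are told in electronic energy, at B3LYP-D3(BJ)/def2-SVP; every structure stays as optimised in the gas phase; a solvent model changes the energy alone; every barrier is taken from the reactant at its lowest located minimum. From the gas phase to a conductor-like polarizable continuum model of toluene this step's barrier goes from 13.6 kcal/mol to 15.0 kcal/mol, a shift of +1.4 kcal/mol with the change of medium. Across the 157 steps counted in this class, the shift of the barrier has +1.5 kcal/mol as its median and +1.0 kcal/mol to +1.8 kcal/mol as the span of eight in ten; this step is one of the counted; it lies within that span. For a further step that belongs to this class, add 1.5 kcal/mol to the value in the gas phase, and the result estimates that step's barrier in the conductor-like model of toluene; the margin on that is 0.5 kcal/mol, the span's greatest distance from the median; the margin is on the shift alone, not on how true the continuum model is. This step's barrier by the rule is 13.6 kcal/mol plus 1.5 kcal/mol, which is 15.1 kcal/mol; in the conductor-like model of toluene the calculation finds 15.0 kcal/mol; the two lie 0.1 kcal/mol apart, inside the margin; with nothing added the gap would be 1.4 kcal/mol. This step's gas-phase barrier is better taken from ωB97M-V/def2-TZVP, which on the same geometries gives 26.6 kcal/mol.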